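`Cl[C:7]([CH:3]=[C:4]=[O:8])=[O:6].FC(F)(F)[C:9]#[CH:10]`

A chlorine on C7 and a trifluoromethyl group on C9 are the two groups that catch the eye in the reaction as drawn, `Cl[C:7]([CH:3]=[C:4]=[O:8])=[O:6].FC(F)(F)[C:9]#[CH:10]>>FC(F)(F)[c:9]1[c:4](=[O:8])[cH:3][c:7](Cl)[o:6][cH:10]1`. The step drawn here, read from left to right, is a [4+2] cycloaddition of an alpha-oxoketene with an alkyne to a 4H-pyran-4-one.

Take the ketene partner, `[O:8]=[C:4]=[CH:3][C:7](=[O:6])Cl`, atom by atom. C4 is the ketene carbon: it carries a double bond to O8 and a double bond to C3. C3 bears one hydrogen and links to C7. C7 carries the chlorine and a double bond to O6. The four atoms O6, C7, C3 and C4 make up the chain that enters the ring, with O6 at one end and C4 at the other. So the chlorine sits on the carbon next to O6, and the hydrogen on the carbon next to C4.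

The alkyne partner, `[CH:10]#[C:9]C(F)(F)F`, brings two reacting atoms. C9 carries the trifluoromethyl group, C10 carries a hydrogen, and a triple bond joins them. The trifluoromethyl group therefore sits directly on a reacting atom, and the other end of the alkyne bears its hydrogen alone.

Two bonds form. O6-C10 joins the carbonyl oxygen to the hydrogen-bearing end of the alkyne, and C4-C9 joins the ketene carbon to the end that carries the trifluoromethyl group. No bond breaks. With those two links the chain of four atoms and the alkyne pair close into a six-membered ring, running O6, C7, C3, C4, C9, C10 and back to O6, and that ring is the product `O=c1cc(Cl)occ1C(F)(F)F`.

Around the ring the remaining bonds shift. O6-C7 drops to a single bond, and so does C3-C4. C7-C3 rises to a double bond. C10-C9 goes from a triple bond to a double bond. Nothing leaves the molecule: the chlorine stays on C7, the trifluoromethyl group stays on C9, and C3 and C10 keep their hydrogens. O8 stays on C4, outside the ring, as a ketone oxygen with C9 and its trifluoromethyl group right beside it. The ring oxygen O6 ends up between the chlorine-bearing C7 and the hydrogen-bearing C10.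

How far a bond has come means the share that it has made of its change in Wiberg bond order between the path's two ends; energies are electronic, at B3LYP-D3(BJ)/def2-SVP, in the gas phase, counted from the complex of the two partners. The step has a barrier of 22.7 kcal/mol and a reaction energy of -49.9 kcal/mol. At the saddle point O6-C10 measures 2.11 Å (bond order 0.23) and C4-C9 measures 2.13 Å (bond order 0.30). The 244 steps of its class, computed alike, have a median of 24% for how far the two forming bonds have come at the saddle point, and eight of ten lie between 15% and 27%; here it is 25% on the mean: this step lies inside that span. Up to a reaction energy of -58.4 kcal/mol, their median, these steps make up the more downhill half, with saddle points at a median of 23%; the other half at 25%: in this class the bonds have come less far at the saddle points of the more downhill steps; this step is of the less downhill half. Beside two other classes computed alike, from the most downhill on, each with its median reaction energy and the median of how far the bonds have come at its saddle points: this step's own class, 244 steps: -58.4 kcal/mol, 24%; 118 steps of the kind a six-electron ring closure of a dienylketene to a cyclohexa-2,4-dienone: -28.6 kcal/mol, 27%; 136 steps of the kind a 1,3-shift of a silyl group from carbon to oxygen: -7.9 kcal/mol, 54%. Over the steps of this step's class the bond in O6-C10's place is the further along at the saddle point in 0 of every 100, the one in C4-C9's place in 67; in 33 the two are level or no call can be made; for this step no call can be made. Eight of ten or more of the steps of this step's class keep within 9 points of its median; allow for as much on a next step of the class; less far the more downhill that next step is.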